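`COC[C@@H:7](C)[c:2]1[n:4][o:5][c:9](=O)[o:3]1>>COC[C@@H:7](C)[N:4]=[C:2]=[O:3].O=[C:9]=[O:5]`

`CC[C@@H:7](C)[c:2]1[n:4][o:5][c:9](=O)[o:3]1>>CC[C@@H:7](C)[N:4]=[C:2]=[O:3].O=[C:9]=[O:5]`

One class holds both reactions shown: taken from left to right as drawn, either one is a loss of carbon dioxide from a dioxazolone to an isocyanate (the Lossen type).

Common to the methoxymethyl member and the ethyl member is the five-membered dioxazolone ring on the left-hand side, built from C2, N4, O5, C9 and O3, with an unlabelled oxygen doubly bonded to C9 and with C7 bonded to C2. The right-hand side of each reaction holds two molecules. One is an isocyanate, in which N4 is bonded to C7 and to C2, and C2 is bonded to O3. The other is carbon dioxide, made up of C9, O5 and the unlabelled oxygen. The bond changes are the same in both reactions. C7-N4 forms, a bond absent from the left-hand side. Three bonds break: C7-C2, N4-O5 and C9-O3. C2-O3 rises to a double bond, and O5-C9 rises to a double bond. The one group that is changed is a methoxymethyl group in the methoxymethyl member and an ethyl group in the ethyl member. On each side of each reaction, this group sits directly on C7, an atom whose bonds change. C7 is bonded to C2 on the left-hand side and to N4 on the right-hand side.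

In the solvent model no structure is relaxed again: reactants and products stand as optimised in the gas phase; for both members the reaction energy is taken between the separate, relaxed molecules of the two sides, right-hand side less left-hand side; what is compared throughout is the electronic reaction energy at B3LYP-D3(BJ)/def2-SVP; reaction energies are ranked with their signs, the more negative being the lower, and not ranked at 1.0 kcal/mol or less apart.

In the gas phase the reaction energy of the methoxymethyl member is -41.7 kcal/mol and that of the ethyl member -40.4 kcal/mol: the methoxymethyl member is lower in reaction energy by 1.3 kcal/mol.

Taken in a conductor-like polarizable continuum model of toluene, the reaction energy is -40.9 kcal/mol in the methoxymethyl member's case and -39.7 kcal/mol in the ethyl member's; the two differ by 1.2 kcal/mol, with the methoxymethyl member the lower.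

Run the ethyl member's reaction forwards and the methoxymethyl member's backwards, on paper: the energy of that exchange is the ethyl member's reaction energy less the methoxymethyl member's.

Putting the conductor-like model of toluene in place of the gas phase shifts the methoxymethyl member's reaction energy by +0.8 kcal/mol and the ethyl member's by +0.7 kcal/mol: the difference goes from +1.3 kcal/mol to +1.2 kcal/mol, a change of 0.1 kcal/mol.

For this class the count runs over 269 pairs, which draw on 190 reactions: the median sizes are 0.6 kcal/mol for the shift of a reaction energy and 0.1 kcal/mol for the change of a difference; in eight pairs out of ten the change stays at 0.3 kcal/mol or less; of 104 pairs with a lower member in the gas phase, that member is still the lower in the conductor-like model of toluene in 100, the other one in none, and the call is too close in 4; this pair was itself counted.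

On a further pair from this class, take the difference in the conductor-like model of toluene to be its value in the gas phase: within 0.3 kcal/mol of that value eight times out of ten; the ranking is kept in 100 of 104 ranked pairs; one reaction energy alone shifts by 0.6 kcal/mol in the median, at least double the 0.1 kcal/mol of a difference; the counts compare one setting with the other and give no verdict on the continuum model.

In this pair the difference changes by 0.1 kcal/mol, within the rule's 0.3 kcal/mol; the ranking is the same both times: the methoxymethyl member lies lower in the gas phase and in the conductor-like model of toluene.

How often such an estimate holds was counted on some computed cases of the class; for further cases it may hold less often.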